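The first reactant, `C=C(C#[C-:7])[N+:6](C)=[CH2:5]`, carries two formal charges. C7 is the terminal carbon of an alkynyl group and bears the negative charge. N6 bears the positive charge, holds one methyl group, and is drawn with a double bond to the methylene carbon C5. Both charged ends hang on one vinylic carbon, which also carries a terminal methylene group: N6 is bonded to it directly, and C7 is reached through the inner carbon of the triple bond. The second reactant is methane, `[CH4:8]`, with C8 as its carbon and H8 as one of its four hydrogen atoms. The product, `C=C(C#[C:7][CH3:8])[N:6](C)[CH3:5]`, has no formal charge. Comparing the drawings gives the bond changes. C8-H8 breaks. C8-C7 forms, which puts a methyl cap on the alkyne. C5-H8 forms, which turns the methylene carbon into a second methyl group on nitrogen. C5-N6 drops to a single bond. Methane is thus split across the two charged ends, its methyl group going to C7 and its hydrogen atom to C5.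

Several things remain open. Where do the atoms stand near the start of the stretch in which the bonds change, and what is the energy there? Where on that stretch does the transition state lie? How high is the barrier? Which of the changing bonds has come further at the saddle point?

Two conventions come in here: by bond order is meant the Wiberg bond order in the IAO basis, and energies are given in electronic energy at B3LYP-D3(BJ)/def2-SVP in the gas phase, unless something else is named, and a barrier is counted from the complex of the two partners.

The place to look at the reactant end is the methane hydrogen between its own carbon and C5, together with the gap from C8 to the alkynyl terminus. In the calculation, at 3% of the stretch of the path in which the bonds change the electronic energy at B3LYP-D3(BJ)/def2-SVP in the gas phase is 17.5 kcal/mol above the complex of the two partners, with C8-C7 at 2.59 Å (bond order 0.03), C5-H8 at 1.86 Å (0.06), C8-H8 at 1.09 Å (0.90).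

The next matter is the position of the saddle point; the transition state lies at 37% of the stretch of the path in which the bonds change. By a second criterion, judged by how far the bond changes have come, the transition state is central. The two new bonds can be set against each other there: at the transition state, C5-H8 is further along than C8-C7. For the breaking bond and the new carbon-carbon bond, C8-H8 is further along than C8-C7 at the transition state. As to the course as a whole, the path has a single stage.

The climb to this saddle point is computed as a barrier in electronic energy above the complex of the two partners at B3LYP-D3(BJ)/def2-SVP in the gas phase that comes to 40.7 kcal/mol. Single-point energies on the same geometries give a barrier in electronic energy above the complex of the two partners at ωB97M-V/def2-TZVP//B3LYP-D3(BJ)/def2-SVP in the gas phase that comes to 50.3 kcal/mol.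

Beyond the saddle point, the thing to watch is the methyl group, now parted from its hydrogen atom, and its distance to C7. Toward the product end, at 73% of the stretch of the path in which the bonds change the electronic energy at B3LYP-D3(BJ)/def2-SVP in the gas phase is 16.5 kcal/mol above the complex of the two partners, with C8-C7 at 2.07 Å (bond order 0.83), C5-H8 at 1.07 Å (0.89), C8-H8 at 1.84 Å (0.05).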